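`N[c:8]1[cH:2][n:7][cH:6][n:9]1N`

Two bonds decide this step: C6-C2 forms and N9-C6 breaks. The starting material `N[c:8]1[cH:2][n:7][cH:6][n:9]1N` is a five-membered ring made of C8, C2, N7, C6 and N9, with one amino group on C8 and another on N9. In the product `N/[C:8]([C@@H:2]1[N:7]=[CH:6]1)=[N:9]\N` that ring is gone. C2, N7 and C6 now make up a three-membered ring, and C8 hangs on C2 as an open side chain that still carries its amino group. N9 keeps its own amino group and stays attached to C8 alone.

The remaining changes can be read off the drawings. The link N9-C8 rises to a double bond, and C8-C2 drops to a single bond. Within the small ring the double bond is drawn at C6-N7, while C2-N7 is drawn single. So one carbon, C6, lets go of N9 and takes hold of C2, and the double bonds are redistributed around that move.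

For a chemist who wants to judge such a ring contraction, the questions are plain. How high is the barrier? How much energy separates the two ends of the path? And how does the answer differ from one level of theory to another? The saddle point and the minima on both sides were optimised at B3LYP-D3(BJ)/def2-SVP; every other level is a single point on those structures.

A word on conventions comes before any energy: unless something else is named, an energy here is an electronic energy at B3LYP-D3(BJ)/def2-SVP in the gas phase, and a barrier is counted from the minimum at the reactant end of the path.

Going from reactant to saddle point, keeping the structures of the saddle point and of the minima on both sides as B3LYP-D3(BJ)/def2-SVP gave them, the barrier in electronic energy above the minimum at the reactant end of the path in the gas phase is 93.8 kcal/mol at B3LYP-D3(BJ)/def2-SVP, 93.2 kcal/mol at B3LYP/def2-SVP, 90.8 kcal/mol at M06-2X/def2-TZVP and 89.9 kcal/mol at ωB97M-V/def2-TZVP.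

Then the two ends of the path. The geometry's own level gives a reaction energy of 46.3 kcal/mol in electronic energy between the minima at the two ends of the path at B3LYP-D3(BJ)/def2-SVP in the gas phase. With the dispersion term left out, the result is a reaction energy of 45.7 kcal/mol in electronic energy between the minima at the two ends of the path at B3LYP/def2-SVP//B3LYP-D3(BJ)/def2-SVP in the gas phase. The third level yields a reaction energy of 41.2 kcal/mol in electronic energy between the minima at the two ends of the path at M06-2X/def2-TZVP//B3LYP-D3(BJ)/def2-SVP in the gas phase. From the fourth comes a reaction energy of 41.8 kcal/mol in electronic energy between the minima at the two ends of the path at ωB97M-V/def2-TZVP//B3LYP-D3(BJ)/def2-SVP in the gas phase.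

Now the shifts in the barrier, taken in the same order of levels. Set against B3LYP-D3(BJ)/def2-SVP, B3LYP/def2-SVP//B3LYP-D3(BJ)/def2-SVP moves the barrier, counted from the minimum at the reactant end of the path, by 0.5 kcal/mol, which counts as about the same, both in electronic energy in the gas phase. Set against B3LYP-D3(BJ)/def2-SVP, M06-2X/def2-TZVP//B3LYP-D3(BJ)/def2-SVP lowers the barrier, counted from the minimum at the reactant end of the path, by 2.9 kcal/mol, both in electronic energy in the gas phase. Set against B3LYP-D3(BJ)/def2-SVP, ωB97M-V/def2-TZVP//B3LYP-D3(BJ)/def2-SVP lowers the barrier, counted from the minimum at the reactant end of the path, by 3.8 kcal/mol, both in electronic energy in the gas phase.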